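On seeing `C1CC1[NH2+:1][BH3-:4].c1coc(C[CH:2]=[O:5])n1>>C1CC1[NH:1][BH2:4].c1coc(C[CH2:2][OH:5])n1`, the forecaster pictured one motion in which H4 would pass from boron to C2 while H1 would pass from nitrogen to O5. As drawn, from left to right, this step is a transfer of two hydrogens from an amine borane to a carbonyl group. Partner A is `[BH3-:4][NH2+:1]C1CC1`, which bears N1, B4, H4 and H1, and partner B is `[O:5]=[CH:2]Cc1ncco1`, which bears C2 and O5. In partner A, N1 carries a formal positive charge and bears the cyclopropyl ring and two hydrogens, H1 among them. B4 carries a formal negative charge and bears three hydrogens, H4 among them. In partner B, C2 is the aldehyde carbon, joined by a double bond to O5 and through a methylene group to an oxazole ring. As drawn, H4-C2 and H1-O5 form, B4-H4 and H1-N1 break, and C2-O5 drops to a single bond.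

The cyclopropyl group on N1 should enrich the boron hydrides slightly and lower the barrier somewhat. The oxazole ring should make C2 slightly more electrophilic, but the forecaster judged the effect small because of the intervening methylene. The forecaster inferred its barrier from these two small effects. The forecaster reasoned that the motion of H4 would lead that of H1. H4 should stand roughly midway between B4 and C2, and H1 should remain largely bound to N1 with only slight stretching. The forecaster argued that a strongly exothermic reaction with heavy bond reorganisation around boron would have a central transition state.

The first question for the calculation is how high the climb to the saddle point is. The setting, unless another is named: electronic energy, ωB97M-V/def2-TZVP//B3LYP-D3(BJ)/def2-SVP, the gas phase, with a barrier measured from the separated molecules. The calculation gives a barrier that comes to 13.2 kcal/mol above the complex of the two partners, in electronic energy at ωB97M-V/def2-TZVP//B3LYP-D3(BJ)/def2-SVP in the gas phase. A second count yields a barrier that comes to 0.5 kcal/mol above the separated molecules, in electronic energy at ωB97M-V/def2-TZVP//B3LYP-D3(BJ)/def2-SVP in the gas phase. The blind forecast of 23.0 kcal/mol for the barrier in electronic energy above the separated molecules at ωB97M-V/def2-TZVP//B3LYP-D3(BJ)/def2-SVP in the gas phase proved 22.5 kcal/mol too high. The overall balance of the step is a reaction energy of -27.6 kcal/mol between the separate, relaxed molecules of the two sides, in electronic energy at ωB97M-V/def2-TZVP//B3LYP-D3(BJ)/def2-SVP in the gas phase.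

Reaching the saddle point deforms both molecules. The electronic distortion energy of partner A at B3LYP-D3(BJ)/def2-SVP in the gas phase, 19.8 kcal/mol, is larger than that of partner B, 17.9 kcal/mol. Between the deformed molecules stands an electronic interaction energy of -45.3 kcal/mol between the two distorted partners at the transition state at B3LYP-D3(BJ)/def2-SVP in the gas phase.

The geometry of the two travelling hydrogens comes next. For H4 the optimised structures have B4-H4 measuring 1.23 Å at the reactant end of the path and B4-H4 measuring 1.39 Å at the transition state. The carbon that receives this hydrogen shows H4-C2 measuring 1.35 Å. The forecast of 1.45 Å for H4-C2 proved 0.10 Å too long, which counts as a hit. On the nitrogen side the path starts with H1-N1 measuring 1.02 Å at the reactant end of the path, and the saddle point has H1-N1 measuring 1.12 Å at the transition state. The forecast of 1.12 Å for H1-N1 proved exactly right, which counts as a hit. The oxygen that receives H1 shows H1-O5 measuring 1.43 Å, and the path ends with H1-O5 measuring 0.97 Å at the product end of the path.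

Electron counts describe the same structure in another way. Bond orders are Wiberg bond orders in the IAO basis and charges are IAO charges, at B3LYP-D3(BJ)/def2-SVP. The bond order of H1-O5 at the transition state, 0.25, is smaller than that of H4-C2, 0.46, and the bond order of H1-N1 at the transition state, 0.64, is larger than that of B4-H4, 0.47. Two other bonds belong here, with C2-O5 with a bond order of 1.38 at the transition state and B4-N1 with a bond order of 0.90. Charge moves between the molecules as well: partner A has given up 0.30 e of charge at the transition state, and partner B has taken up 0.30 e of charge at the transition state. On the boron atom the calculation has B4 with a charge of -0.35 e at the reactant end of the path and B4 with a charge of -0.15 e at the transition state. On the carbonyl oxygen it has O5 with a charge of -0.39 e at the reactant end of the path and O5 with a charge of -0.56 e at the transition state.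

How far have the four bonds come at the saddle point? H4-C2 has covered 49% of the way to its product bond order, and B4-H4 has covered 51% of the way to its product bond order. On the other pair, H1-O5 has covered 29% of the way to its product bond order, and H1-N1 has covered 27% of the way to its product bond order. On average the four forming and breaking bonds stand at 39% of their change in bond order. Along the path the bonds change in one stage. The blind forecast that the transition state would be central does not hold: this is an early transition state.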